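How do I follow this reaction from the two starting molecules to the ring?

Read the drawing, and start with the bonds. Two new bonds have to be made in `COC(=O)[N-:6][N+:7](C)=[CH2:5].c1coc([C:8]#[CH:1])c1>>COC(=O)[N:6]1[N:7](C)[CH2:5][C:8](c2ccco2)=[CH:1]1`: C5-C8 and N6-C1. C5-N7 is drawn double on the left and single on the right. C8-C1 is drawn triple on the left and double on the right.

As drawn, from left to right, this step is a 1,3-dipolar cycloaddition of an azomethine imine to an alkyne.

Now look at what each atom carries. N6 bears the methoxycarbonyl group and a formal negative charge. Its neighbour N7 bears a methyl group, a formal positive charge and the double bond to C5, which is a methylene carbon. N6, N7 and C5 make a chain of three atoms. In the alkyne, C8 bears the furan ring and C1 is the terminal carbon with its hydrogen. Pair the atoms off as the drawing pairs them: C5 goes to C8, and N6 goes to C1. The product has a new five-membered ring with two nitrogens side by side. Its members are N6, N7, C5, C8 and C1. The furan ring stays on C8, the methoxycarbonyl group on N6 and the methyl group on N7.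

The drawing stops there: it gives the start and the finish, and the path between them is for the calculation. Several matters remain open, and we take each when the path reaches it.

For the numbers, what follows is electronic energy at B3LYP-D3(BJ)/def2-SVP in the gas phase, with each barrier counted from the complex of the two partners, wherever nothing else is named. Also, bond orders are Wiberg bond orders in the IAO basis.

Keep your eye on the two distances C5-C8 and N6-C1. 2% of the way along the stretch of the path in which the bonds change, the electronic energy at B3LYP-D3(BJ)/def2-SVP in the gas phase lies 3.7 kcal/mol above the complex of the two partners; C5-C8 measures 2.85 Å (bond order 0.05), N6-C1 measures 2.51 Å (0.08).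

Where does the transition state lie? The transition state is reached at 38% of the stretch of the path in which the bonds change. The climb to it comes out as a 7.5 kcal/mol barrier at B3LYP-D3(BJ)/def2-SVP in the gas phase, in electronic energy, above the complex of the two partners. Beside that stands a 10.2 kcal/mol barrier at ωB97M-V/def2-TZVP//B3LYP-D3(BJ)/def2-SVP in the gas phase, in electronic energy, above the complex of the two partners.

How far have the two new bonds come at the transition state, and is that early or late? Early or late is judged here by the bond orders: on average the two forming bonds have come 24% of their way at the transition state (early under 40%, late over 60%), which makes it early; the place on the way, in per cent of the stretch, is a second measure.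

Which of the two, C5-C8 or N6-C1, has come further there? N6-C1 and C5-C8 are about equally far along at the transition state.

Do these bonds change together or one after the other? Along the path C5-C8 and N6-C1 change together. The path has a single stage. Bond by bond, C5-C8 is half changed at 57% of the stretch of the path in which the bonds change, and N6-C1 is half changed at 59% of that stretch.

Turn once more to C5-C8 and N6-C1. 99% of the way along the stretch of the path in which the bonds change, the electronic energy at B3LYP-D3(BJ)/def2-SVP in the gas phase lies 44.3 kcal/mol below the complex of the two partners; C5-C8 measures 1.58 Å (bond order 0.95), N6-C1 measures 1.50 Å (1.02). At 99% of that stretch the path is not yet at its end: the energy there lies 17.8 kcal/mol above the minimum at the product end of the path. The calculation gives a reaction energy of -62.1 kcal/mol at B3LYP-D3(BJ)/def2-SVP in the gas phase, in electronic energy, between the minima at the two ends of the path.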